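Reading the groups off the drawing: `C[N+:2]([B-:4](F)(F)[CH2:8][C:1](c1cccnc1)=[CH2:9])=[CH2:3]>>C[N:2]([B:4](F)F)[CH2:3][CH2:9][C:1](c1cccnc1)=[CH2:8]`. On the left, B4 carries two fluorines and is bonded to N2, and N2 carries a methyl group and a double bond to the methylene C3. B4 also holds the methylene C8, which is joined to C1. C1 bears a pyridine ring and a double bond to the terminal methylene C9. The formal charges are plus on N2 and minus on B4, and on the right both are gone. As drawn, from left to right, this step is a transfer of the allyl group from boron to the imine carbon within the adduct of an allylborane with an imine, over a ring of six, giving an aminoborane.

What has to change: C9-C3 forms and C8-B4 breaks. C1-C8 rises to a double bond, while C9-C1 and N2-C3 each drop to a single bond. B4-N2 is drawn single on both sides. The reacting atoms C9, C1, C8, B4, N2 and C3 form a ring of six at the transition state, and the calculation has it as a boat.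

Open points: how long are the two bonds at the saddle point, and what do they measure at their ends of the path? The optimised transition state has 2.10 Å for C9-C3 and 1.85 Å for C8-B4 at the transition state. For comparison, the path has C8-B4 measuring 1.63 Å at the reactant end of the path and C9-C3 measuring 1.54 Å at the product end of the path.

Before going on to bond character: the bond orders are of Wiberg's kind, in the IAO basis and the charges are IAO charges, at B3LYP-D3(BJ)/def2-SVP. How far has each bond come? The saddle point carries a bond order of 0.46 for C9-C3 at the transition state and a bond order of 0.58 for C8-B4. In terms of progress, C9-C3 has made 47% of its change in bond order, and C8-B4 has made 34% of its change in bond order. The two forming and breaking bonds have made 40% of their change in bond order on average.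

Where does that put the saddle point between reactant and product? The saddle point is central, and the path has a single stage.

What about the remaining bonds of the ring? Along the allyl unit there is a bond order of 1.29 for C1-C8 at the transition state, next to a bond order of 1.38 for C9-C1. Around N2 stand a bond order of 1.40 for N2-C3 and a bond order of 0.87 for B4-N2, and that last one is the bond drawn alike on both sides.

Do the two carbons of the new bond pick up charge on the way to the saddle point? The calculation has a charge of -0.05 e on C3 at the reactant end of the path and a charge of -0.09 e on C3 at the transition state. Its partner shows a charge of -0.34 e on C9 at the reactant end of the path and a charge of -0.33 e on C9 at the transition state.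

Now the energies: how high is the climb, and where does the step end? The setting, unless another is named: free energy (low modes after Grimme, 1 atm), ωB97M-V/def2-TZVP//B3LYP-D3(BJ)/def2-SVP, the gas phase, with a barrier measured from the reactant at its lowest located minimum. The climb comes out as a barrier that comes to 18.4 kcal/mol in free energy (low modes after Grimme, 1 atm) above the reactant at its lowest located minimum at ωB97M-V/def2-TZVP//B3LYP-D3(BJ)/def2-SVP in the gas phase. The step closes with a reaction energy of -21.5 kcal/mol in free energy (low modes after Grimme, 1 atm) between the reactant and the product, each at its lowest located minimum at ωB97M-V/def2-TZVP//B3LYP-D3(BJ)/def2-SVP in the gas phase.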